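Two imine units flank a carbonyl group in the reactant of this step, and the drawing gives `[H]/N=[CH:3]/[C:2](=O)/[N:1]=[CH:8]/C>>[H]/N=[CH:3]/[CH:8](C)[N:1]=[C:2]=O`. In this step a carbon-carbon bond forms, a carbon-carbon bond breaks, a carbon-nitrogen single bond becomes a double bond and a carbon-nitrogen double bond becomes a single bond; the steps of its class, steps that start from one molecule, taken from two public data sets and computed anew, all share this pattern of bonds between the same elements. Membership goes by the changing bonds and by which of them share an atom, not by what else the molecule bears; the largest member has 10 non-hydrogen atoms.

Which groups sit at the reacting atoms? C2 is the carbonyl carbon: it bears the oxygen and is bonded to C3 and N1. C3 carries one hydrogen and a double bond to a nitrogen that bears a hydrogen of its own. N1 is bonded only to C2 and C8. C8 carries one hydrogen and a methyl group.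

What happens to the carbon skeleton? The C2-C3 bond breaks and the C3-C8 bond forms, in the same step.

What happens at N1? The C2-N1 bond rises to a double bond, and the C8-N1 bond drops to a single bond.

Which atoms make up the ring at the saddle point? C2, C3, C8 and N1 form a ring of four atoms there.

What is new in the product, `[H]/N=[CH:3]/[CH:8](C)[N:1]=[C:2]=O`? N1 and the oxygen are now both double-bonded to C2, an isocyanate group, and C8 bears its hydrogen, its methyl group, N1 and C3.

The two barriers told here count from the minimum at the reactant end of the path; in this class one molecule passes through the saddle point; all at B3LYP-D3(BJ)/def2-SVP in the gas phase, the geometries and harmonic frequencies too. At absolute zero the vibrations still hold energy, the zero-point energy; its change up to the saddle point corrects the electronic barrier. This step's barrier is 72.6 kcal/mol in electronic energy and 70.3 kcal/mol with zero-point energy: a correction of -2.3 kcal/mol. 139 steps counted for the class: a median correction of -2.6 kcal/mol, four in five between -3.7 kcal/mol and -1.7 kcal/mol; this step's correction lies inside that range. To estimate a further step of this class, take 2.6 kcal/mol off its electronic barrier and expect to be within 1.1 kcal/mol, as for at least four in five counted steps. Applied here the rule yields 70.0 kcal/mol, the calculation 70.3 kcal/mol; that leaves 0.3 kcal/mol, which is inside the margin.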